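`[H]/N=C(/C[CH:7]([NH2:4])[CH3:5])[C:8](C)=[O:3]>>[H]/N=C(/C/[CH:7]=[N:4]/[H])[C:8](C)([OH:3])[CH3:5]`. As drawn, the reactant is an open chain in which an imine carbon carries an acetyl group on one side and, on the other, a methylene group leading to a carbon that bears an amino group and a methyl group. Two bonds form, C5-C8 and O3-H4, and two bonds break, C7-C5 and N4-H4. The product holds a tertiary alcohol and a second imine.

Reactant end of the path, transition state, product end: in that order, the named atoms' IAO charges, at B3LYP-D3(BJ)/def2-SVP, in e: C5 -0.40, -0.56, -0.39; C7 0.03, 0.11, 0.09; N4 -0.56, -0.37, -0.41; H4 0.24, 0.29, 0.32; O3 -0.38, -0.55, -0.57; C8 0.35, 0.30, 0.21. C5 is the carbon of the methyl group that leaves the amine-bearing carbon and ends on the former carbonyl carbon, and at the transition state C5 is more negative than at the reactant end of the path, by 0.16 e, and than at the product end, by 0.17 e. O3 is the oxygen of the acetyl group, the atom that becomes the hydroxyl oxygen; on the way to the transition state O3 and C5 have become more negative by 0.17 e and 0.16 e: the two largest such shifts among the named atoms. N4 is the nitrogen of the amino group, bonded to C7 and to the hydrogen H4 that the drawing places on oxygen in the product, and the largest shift toward positive charge among the named atoms on the way to the transition state is N4's: 0.19 e.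

Bond by bond, the Wiberg order (IAO basis, at B3LYP-D3(BJ)/def2-SVP) at the reactant end of the path, the transition state, the product end: C5-C8 0.00, 0.40, 0.98; O3-H4 0.03, 0.17, 0.76; C7-C5 1.00, 0.27, 0.00; N4-H4 0.89, 0.72, 0.12; C7-N4 1.02, 1.53, 1.96; C8-O3 1.85, 1.46, 0.97. The reacting atoms form a ring of six atoms at the transition state, with the methyl carbon and the hydrogen as its two travelling members. Within that ring, among the bonds that form or break the one furthest along at the transition state is C7-C5, which breaks, at 73% of its change in bond order; the one least far along is O3-H4, which forms, at 19%. Added up over the changing bonds that end at one atom, the Wiberg orders at the reactant end of the path, at the transition state and at the product end come to: C5 (C5-C8 and C7-C5): 1.00, 0.67, 0.98, lowest at the transition state; O3 (O3-H4 and C8-O3): 1.88, 1.63, 1.73, lowest at the transition state; N4 (N4-H4 and C7-N4): 1.91, 2.25, 2.08, highest at the transition state. Where a labelled atom with two or more changing bonds is more negative at the transition state than at either end of the path, the sum of these bonds' orders is lowest at the transition state, by 0.10 or more against both ends, in 95 of every 100 such atoms in the steps computed for this set as this one was, neither lowest nor highest by that much in 5, and highest in 0; C5 belongs to the 95 with the lowest sum at the transition state. For this passage of a methyl group and a hydrogen from the amine end of the chain to the acetyl group, the calculation gives a barrier of 67.6 kcal/mol in electronic energy above the minimum at the reactant end of the path at ωB97M-V/def2-TZVP//B3LYP-D3(BJ)/def2-SVP in the gas phase.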